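Student: How much does the barrier of this step depend on the level of theory I choose?

Tutor: Let us start with the drawing, `C[C:4]1(C)[C:1](=O)[O:8][C@H:2]1C(F)(F)F>>C[C:4](C)=[CH:2]C(F)(F)F.O=[C:1]=[O:8]`. The ring in the reactant has four atoms: C4, C1, O8 and C2. C4 carries two methyl groups and is bonded to the carbonyl carbon C1. C2 carries the trifluoromethyl group and one hydrogen, and it is bonded to the ring oxygen O8. As drawn, from left to right, this step is a loss of carbon dioxide from a beta-lactone ([2+2] cycloreversion to an alkene). C4-C1 and C2-O8 break, C4-C2 rises to a double bond, and O8-C1 rises to a double bond.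

The saddle point and the minima on both sides were optimised at B3LYP-D3(BJ)/def2-SVP, and every other level here is a single point on those geometries. So your question has two parts. How far does the barrier differ from one level to the next? And what becomes of the reaction energy?

What follows is electronic energy at B3LYP-D3(BJ)/def2-SVP in the gas phase wherever nothing else is named, with each barrier counted from the reactant at its lowest located minimum.

Take the shifts before the barriers themselves, one at a time. Set against B3LYP-D3(BJ)/def2-SVP, B3LYP/6-31G(d)//B3LYP-D3(BJ)/def2-SVP moves the barrier, counted from the reactant at its lowest located minimum, by 0.1 kcal/mol, which counts as about the same, both in electronic energy in the gas phase. Now the second shift. Set against B3LYP-D3(BJ)/def2-SVP, B3LYP-D3(BJ)/def2-TZVP//B3LYP-D3(BJ)/def2-SVP lowers the barrier, counted from the reactant at its lowest located minimum, by 2.3 kcal/mol, both in electronic energy in the gas phase. On to the third shift. Set against B3LYP-D3(BJ)/def2-SVP, M06-2X/6-311+G(d,p)//B3LYP-D3(BJ)/def2-SVP raises the barrier, counted from the reactant at its lowest located minimum, by 6.3 kcal/mol, both in electronic energy in the gas phase. The fourth shift comes next. Set against B3LYP-D3(BJ)/def2-SVP, M06-2X/6-31G(d)//B3LYP-D3(BJ)/def2-SVP raises the barrier, counted from the reactant at its lowest located minimum, by 7.6 kcal/mol, both in electronic energy in the gas phase. One shift remains. Set against B3LYP-D3(BJ)/def2-SVP, ωB97X-D/def2-TZVP//B3LYP-D3(BJ)/def2-SVP raises the barrier, counted from the reactant at its lowest located minimum, by 4.9 kcal/mol, both in electronic energy in the gas phase.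

With the shifts in hand, here are the barriers themselves, in the same sequence of levels. On the geometries optimised at B3LYP-D3(BJ)/def2-SVP, the saddle point's and those of the minima on both sides, the barrier in electronic energy above the reactant at its lowest located minimum in the gas phase comes to 44.1 kcal/mol at B3LYP-D3(BJ)/def2-SVP, 44.0 kcal/mol at B3LYP/6-31G(d), 41.8 kcal/mol at B3LYP-D3(BJ)/def2-TZVP, 50.4 kcal/mol at M06-2X/6-311+G(d,p), 51.7 kcal/mol at M06-2X/6-31G(d) and 49.0 kcal/mol at ωB97X-D/def2-TZVP.

Now the second part of your question, the energy of the whole step. The calculation starts us off with a -12.2 kcal/mol reaction energy in electronic energy between the separate, relaxed molecules of the two sides at B3LYP-D3(BJ)/def2-SVP in the gas phase. Beside it stand a -15.5 kcal/mol reaction energy in electronic energy between the separate, relaxed molecules of the two sides at B3LYP/6-31G(d)//B3LYP-D3(BJ)/def2-SVP in the gas phase and a -19.1 kcal/mol reaction energy in electronic energy between the separate, relaxed molecules of the two sides at B3LYP-D3(BJ)/def2-TZVP//B3LYP-D3(BJ)/def2-SVP in the gas phase. Then come a -12.8 kcal/mol reaction energy in electronic energy between the separate, relaxed molecules of the two sides at M06-2X/6-311+G(d,p)//B3LYP-D3(BJ)/def2-SVP in the gas phase and a -7.1 kcal/mol reaction energy in electronic energy between the separate, relaxed molecules of the two sides at M06-2X/6-31G(d)//B3LYP-D3(BJ)/def2-SVP in the gas phase. The series closes with a -14.2 kcal/mol reaction energy in electronic energy between the separate, relaxed molecules of the two sides at ωB97X-D/def2-TZVP//B3LYP-D3(BJ)/def2-SVP in the gas phase.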